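Start with the groups on the reacting atoms in `[CH:9]#[N+:8][O-:6].CC(C)N(C)[C:3]#[N:1]>>CC(C)N(C)[c:3]1[o:6][n:8][cH:9][n:1]1`. The left-hand molecule, `[CH:9]#[N+:8][O-:6]`, is a chain of three heavy atoms, C9, N8 and O6. It carries one hydrogen on C9 and has no other substituent anywhere. N8 bears a formal plus charge and O6 a formal minus charge. The partner, `CC(C)N(C)[C:3]#[N:1]`, is a cyanamide: a cyano group whose carbon, C3, is joined to an amine nitrogen. That nitrogen has no label, and it carries a methyl group and an isopropyl group, which puts the branching carbon of the isopropyl group two bonds away from C3. N1 is the terminal atom of the cyano group, with neither a hydrogen nor a formal charge. So one reacting carbon holds a hydrogen, and the other reacting carbon holds the whole amine group.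

As drawn, from left to right, this step is a 1,3-dipolar cycloaddition of a nitrile oxide to a nitrile.

Two new bonds have to be made between the molecules. C9-N1 forms, joining the hydrogen-bearing carbon of the first molecule to the terminal nitrogen of the cyano group. O6-C3 forms, joining the negatively charged oxygen to the amine-bearing carbon. C9-N8 and N1-C3 are triple bonds as drawn in the reactants, and each stands as a ring bond in the product. O6 stays joined to N8. No atom or group is lost in this step, and the hydrogen stays on C9.

The product is `CC(C)N(C)[c:3]1[o:6][n:8][cH:9][n:1]1`, and what is new in it is the ring through C3, O6, N8, C9 and N1. The formal charges of N8 and O6 are gone from the drawing. C3 now bears O6, N1 and the amine nitrogen, and C9 bears N8, N1 and its hydrogen.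

Both barriers count from the separated molecules, at B3LYP-D3(BJ)/def2-SVP, with geometries and harmonic frequencies of that level, as ideal gases at 298.15 K and 1 atm each; in this class two molecules meet at the saddle point. A Gibbs free energy of activation adds to the electronic barrier the changes in zero-point energy, thermal enthalpy and, times minus the temperature, entropy. This reaction's barrier: 10.4 kcal/mol in electronic energy, 21.7 kcal/mol in free energy; the correction is +11.3 kcal/mol. The entropy term alone comes to +10.8 kcal/mol: at the saddle point two molecules move as one unit, and free motion has turned into vibration. In the 56 reactions counted for this class the median correction is +12.7 kcal/mol, four in five from +11.7 kcal/mol to +13.6 kcal/mol; here it lies under that range. What to try on a further reaction of the class: add 12.7 kcal/mol, allow a margin of 1.0 kcal/mol; at least four cases in five stayed inside that. Here: 23.1 kcal/mol by the sum, 21.7 kcal/mol by the calculation: 1.4 kcal/mol apart, outside the margin.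

How often such an estimate holds was counted on some computed cases of the class; for further cases it may hold less often.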